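In `NC(=O)[C@@H:2]([C:9]#[CH:8])[O:3][CH:5]=[CH2:6]` the carbon C2 carries three groups: a primary amide, a terminal alkyne made of C9 and C8, and the oxygen O3 of a vinyl ether whose two carbons are C5 and C6. The atoms C2, C9, C8, C6, C5 and O3 can close a ring of six at the transition state, with the amide carbonyl group s-cis to the forming C2-C9 double bond. One bond forms, C6-C8, and one bond breaks, O3-C2. C5-O3 rises to a double bond and C2-C9 rises to a double bond. C6-C5 drops to a single bond, and the triple bond of the alkyne becomes the second double bond of an allene. The product `NC(=O)[CH:2]=[C:9]=[CH:8][CH2:6][CH:5]=[O:3]` is an aldehyde joined through the methylene C6 to an allene that ends at the amide.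

The forecaster reasoned that C2 would take on some radical or cationic character as its bond to oxygen loosens, and that a carbonyl group next to it should do little to stabilise this. It reasoned that the s-cis shape would push the amide and the vinyl ether closer to each other, and that the linear alkyne should keep the six atoms from a tight chair. The barrier was therefore expected to lie somewhat above that of an ordinary allyl vinyl ether. For the reaction energy the forecaster argued that the strong new carbonyl group should make the step exothermic. The allene was expected to cost some stability against the alkyne, and the forecaster thought that conjugation of the new double bond with the amide would partly make up for it.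

For the energies, the level is ωB97M-V/def2-TZVP//B3LYP-D3(BJ)/def2-SVP in the gas phase and the energies are given in electronic energy, unless something else is named; a barrier is counted from the reactant at its lowest located minimum. The saddle point then lies at a barrier in electronic energy above the reactant at its lowest located minimum at ωB97M-V/def2-TZVP//B3LYP-D3(BJ)/def2-SVP in the gas phase that comes to 33.4 kcal/mol. The blind forecast of 31.0 kcal/mol for the barrier in electronic energy above the reactant at its lowest located minimum at ωB97M-V/def2-TZVP//B3LYP-D3(BJ)/def2-SVP in the gas phase was 2.4 kcal/mol too low. The product side is reached with a -26.8 kcal/mol reaction energy in electronic energy between the separate, relaxed molecules of the two sides at ωB97M-V/def2-TZVP//B3LYP-D3(BJ)/def2-SVP in the gas phase. As to this second quantity, the blind forecast of -18.0 kcal/mol for the reaction energy in electronic energy between the separate, relaxed molecules of the two sides at ωB97M-V/def2-TZVP//B3LYP-D3(BJ)/def2-SVP in the gas phase was 8.8 kcal/mol too high. The same saddle point carries other values at other levels: keeping the structures of the saddle point and of the minima on both sides as B3LYP-D3(BJ)/def2-SVP gave them, the barrier in electronic energy above the reactant at its lowest located minimum in the gas phase is 26.9 kcal/mol at B3LYP-D3(BJ)/def2-SVP, 25.6 kcal/mol at B3LYP/6-31G(d), 29.3 kcal/mol at PBE0-D3(BJ)/def2-SVP, 28.7 kcal/mol at PBE0-D3(BJ)/def2-TZVP and 33.4 kcal/mol at ωB97M-V/def2-TZVP. Against the level of the geometry itself, going from B3LYP-D3(BJ)/def2-SVP to B3LYP/6-31G(d)//B3LYP-D3(BJ)/def2-SVP, in electronic energy in the gas phase, lowers the barrier, counted from the reactant at its lowest located minimum, by 1.3 kcal/mol. With another functional and the same basis set, going from B3LYP-D3(BJ)/def2-SVP to PBE0-D3(BJ)/def2-SVP//B3LYP-D3(BJ)/def2-SVP, in electronic energy in the gas phase, raises the barrier, counted from the reactant at its lowest located minimum, by 2.4 kcal/mol. Finally, going from B3LYP-D3(BJ)/def2-SVP to PBE0-D3(BJ)/def2-TZVP//B3LYP-D3(BJ)/def2-SVP, in electronic energy in the gas phase, raises the barrier, counted from the reactant at its lowest located minimum, by 1.8 kcal/mol.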